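Two bonds have to be made in `C/[CH:8]=[CH:9]/CCC/[CH:1]=[C:2](\C(F)(F)F)[CH:7]=[CH2:6]>>C[C@@H:8]1[CH2:6][CH:7]=[C:2](C(F)(F)F)[C@H:1]2CCC[C@H:9]21`: C6-C8 and C1-C9 form, and no bond breaks outright. C2-C1, C6-C7 and C8-C9 each drop to a single bond, and C7-C2 rises to a double bond. The starting material is one open chain with three carbon-carbon double bonds, two of them linked through C2 and C7. C6 is the methylene end of the chain and is bonded to C7, which carries one hydrogen. C2 carries the trifluoromethyl group, and C1 carries one hydrogen and a run of three methylene groups. That run ends at C9, which holds one hydrogen and the remaining double bond to C8. C8 carries one hydrogen and the methyl group at the other end of the chain. The product carries two new carbon rings, one of six atoms and one of five. They share C1 and C9. C6 is now a ring methylene, and C1, C8 and C9 each hold one hydrogen and three carbon neighbours.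

A card (a summary in numbers, counted over reactions of one class) of this reaction's class rests on 30 reactions that we have computed ourselves; each is, as drawn, an intramolecular Diels-Alder reaction; these reactions all start from a triene whose diene and alkene are joined by a three-carbon tether; for each the path counted is the one that gives a cis ring fusion. Measured from the minimum at the reactant end of the path, every barrier here is an electronic energy at ωB97M-V/def2-TZVP//B3LYP-D3(BJ)/def2-SVP in the gas phase. Eight of ten barriers of the card lie between 22.5 kcal/mol and 26.8 kcal/mol; the median is 24.3 kcal/mol. Tried on its own members, each left out in turn, the median of the others misses the calculated barrier by 1.3 kcal/mol on the mean; 73% of these estimates lie within two kcal/mol. The card's estimate for this reaction, made without it, comes to 24.3 kcal/mol. For this reaction the calculation gives a barrier of 26.2 kcal/mol. Against the card's middle eight tenths this barrier lies inside the span. The estimate is 1.9 kcal/mol too low; this miss is larger than the card's mean error, 1.3 kcal/mol. The card tells the two forming bonds by their length: in each of its reactions the shorter one and the longer one; at the saddle point, for the shorter forming bond (C6-C8 here) the card's middle eight tenths run from 2.11 Å to 2.24 Å, the card's estimate is 2.17 Å, the calculated length 2.26 Å; for the longer forming bond (C1-C9 here) the card's middle eight tenths run from 2.26 Å to 2.47 Å, the card's estimate is 2.32 Å, the calculated length 2.29 Å.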